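Given the reaction `C[C:9]#[N+:7][CH2-:3].C[C:4](C=O)=[CH2:2]>>C[C:9]1=[N:7][CH2:3][CH2:2][C@:4]1(C)C=O`, how high is the barrier, and what does the transition state look like?

The forecaster could see the two structures and the bonds that change, and it could see no number of the calculation. As drawn, from left to right, this step is a 1,3-dipolar cycloaddition of a nitrile ylide to an alkene. Partner A is `[CH2-:3][N+:7]#[C:9]C`, which bears C3, N7 and C9, and partner B is `[CH2:2]=[C:4](C)C=O`, which bears C2 and C4. In partner A, C3 carries the formal negative charge and N7 the formal positive charge, and C9, triple-bonded to N7, bears a methyl group. Partner B has the double bond C4-C2: C2 is a bare methylene end, and C4 bears a methyl group and the aldehyde group. Two bonds form, C9-C4 and C3-C2, while C4-C2 drops to a single bond and C9-N7 drops from a triple to a double bond. The drawn product contains a ring of five atoms.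

From these structures the forecaster reasoned that C3, the carbanion end of the dipole, should be strongly nucleophilic. It reasoned that C2 should be the natural site of attack, because attack there would push electron density onto C4 and into the conjugated aldehyde group. The forecaster judged the dipole to be high in energy and the alkene to be strongly activated, and it reasoned that both features should ease the climb. The forecaster expected a slight push back from the methyl groups: the one on C4 should hinder the approach of C9, and the one on C9 should make the dipole a little less reactive. The barrier was expected to be the net result of these effects. The transition state was expected to be early, with both forming bonds long. C3-C2 should be the shorter of the two, and C9-C4 should be the longer, since the approach was thought to be nucleophile-first.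

Turning to the calculation, the geometry is the place to begin. The optimised structure has a single imaginary frequency of 242i cm-1. The path runs in one stage. Consider the bond between the two methylene ends. The saddle point has C3-C2 at 2.44 Å at the transition state. The forecast of 2.20 Å for C3-C2 came out 0.24 Å too short. At the other end of the dipole, the structure shows C9-C4 at 2.60 Å. The forecast of 2.85 Å for C9-C4 came out 0.25 Å too long. The finished ring carries C9-C4 at 1.55 Å at the product end of the path and C3-C2 at 1.55 Å.

The next question is how far the bonds have changed in order. Here charges are IAO charges and bond orders are Wiberg bond orders in the IAO basis, at B3LYP-D3(BJ)/def2-SVP. The saddle point has a bond order of 0.26 for C3-C2 at the transition state and a bond order of 0.11 for C9-C4. Among the bonds already present, the structure shows a bond order of 1.61 for C4-C2 and a bond order of 1.39 for C3-N7. C3-C2 has covered 26% of the way to its product bond order, while C9-C4 has covered 11% of the way to its product bond order. Along the path C9-C4 lags behind C3-C2. C3-C2 makes up 87% of the stretching of the two forming bonds in the imaginary mode, while C9-C4 makes up 13% of the stretching of the two forming bonds in the imaginary mode. On average the two forming bonds stand at 18% of their change in bond order at the transition state. The blind forecast that the transition state would be early holds: the transition state is early.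

Electrons also move between the molecules on the way up. Partner A has given up 0.23 e of charge at the transition state, and partner B has taken up 0.23 e of charge at the transition state. The frontier orbitals of the two partners belong beside this charge flow. The calculation places the HOMO of partner A at -5.3 eV at B3LYP-D3(BJ)/def2-SVP and the LUMO of partner B at -1.8 eV at B3LYP-D3(BJ)/def2-SVP. The gap from the HOMO of partner B to the LUMO of partner A at B3LYP-D3(BJ)/def2-SVP, 7.0 eV, is larger than the gap from the HOMO of partner A to the LUMO of partner B at B3LYP-D3(BJ)/def2-SVP, 3.6 eV.

What remains is the energy. For these figures, the level is ωB97M-V/def2-TZVP//B3LYP-D3(BJ)/def2-SVP in the gas phase, the energies are given in electronic energy with zero-point energy and a barrier is counted from the separated molecules, unless something else is named. Deforming the two molecules has a price, and the electronic distortion energy of partner B at B3LYP-D3(BJ)/def2-SVP in the gas phase, 2.6 kcal/mol, is smaller than that of partner A, 11.7 kcal/mol. Against this price stands an electronic interaction energy of -18.3 kcal/mol between the two distorted partners at the transition state at B3LYP-D3(BJ)/def2-SVP in the gas phase. The step as a whole comes to a reaction energy of -68.2 kcal/mol between the separate, relaxed molecules of the two sides, in electronic energy with zero-point energy at ωB97M-V/def2-TZVP//B3LYP-D3(BJ)/def2-SVP in the gas phase. For the climb to the saddle point, the calculation gives a barrier of 4.7 kcal/mol above the complex of the two partners, in electronic energy with zero-point energy at ωB97M-V/def2-TZVP//B3LYP-D3(BJ)/def2-SVP in the gas phase. The companion figure is a barrier of 0.8 kcal/mol above the separated molecules, in electronic energy with zero-point energy at ωB97M-V/def2-TZVP//B3LYP-D3(BJ)/def2-SVP in the gas phase. The blind forecast of 6.5 kcal/mol for the barrier in electronic energy with zero-point energy above the separated molecules at ωB97M-V/def2-TZVP//B3LYP-D3(BJ)/def2-SVP in the gas phase came out 5.7 kcal/mol too high.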